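In the step `N#Cc1cccc([S@:1](=O)[O:8][CH2:5][CH:9]=[CH2:3])c1>>N#Cc1cccc([S:1](=O)([CH2:3][CH:9]=[CH2:5])=[O:8])c1`, which bonds change, and what barrier does the calculation give for it?

In `[CH2:3]=[CH:9][CH2:5][O:8][S@@:1](=O)c1cccc(C#N)c1` the sulfur S1 is a stereocentre as drawn and carries three groups: a phenyl ring with a cyano group meta to sulfur, one oxo oxygen, and O8, which links S1 to the allyl chain. On the other side of O8 stands the methylene carbon C5, which is joined to C9, and C9 has a double bond to the terminal methylene C3.

The step drawn here, read from left to right, is a [2,3] rearrangement of an allyl sulfinate to an allyl sulfone.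

The carbon-oxygen bond C5-O8 breaks and the new bond C3-S1 forms. C3-C9 drops to a single bond, C9-C5 rises to a double bond, and O8-S1 rises to a double bond. At the saddle point the reacting atoms S1, O8, C5, C9 and C3 form a ring of five atoms. In the product `[CH2:5]=[CH:9][CH2:3][S:1](=O)(=[O:8])c1cccc(C#N)c1`, a sulfone, S1 bears two doubly bonded oxygens, the aryl ring and C3, and C5 is the new terminal methylene.

Barriers from the reactant at its lowest located minimum, in electronic energy, in the gas phase, on geometries optimised at B3LYP-D3(BJ)/def2-SVP.

This step's barrier is 34.2 kcal/mol at B3LYP-D3(BJ)/def2-SVP and 27.4 kcal/mol at B3LYP-D3(BJ)/def2-TZVP: it moves by -6.8 kcal/mol.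

The median move among 98 steps of its class computed alike is -7.1 kcal/mol; between -7.8 kcal/mol and -6.1 kcal/mol fall eight of ten moves: this step lies inside that span.

Take the barrier at B3LYP-D3(BJ)/def2-SVP of a next step computed alike and add the median of its class; the barrier at B3LYP-D3(BJ)/def2-TZVP should lie within 1.0 kcal/mol of that: for eight of ten or more of the counted steps the allowance was enough.

Before anything is added, this step's two barriers stand 6.8 kcal/mol apart; the sum with the median, 27.1 kcal/mol, is 0.3 kcal/mol off, within the allowance.

This step is one of the 98 steps counted.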